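How high is the barrier when the pyrrolide replaces chlorine on this ring, and how long are the two changing bonds at the transition state?

Let us begin with a forecaster who had the structures, the bonds that change, the level and the medium in front of it. It could see all of those, and it could see no number of the calculation. The step it looked at is `c1(ccc(cc1)-c1cc(=O)n(-c2cc(Cl)ccc2)[c:5](c1)[Cl:8])OC.c1cc[n-:3]c1>>c1cc[n:3](c1)-[c:5]1n(c(cc(-c2ccc(cc2)OC)c1)=O)-c1cc(ccc1)Cl.[Cl-:8]`.

The step is an attack by an anion on a halogen-bearing aromatic carbon.

Read the drawing slowly. In the substrate, C5 carries Cl8 and is bonded to the ring nitrogen, and that nitrogen carries a chlorophenyl group. The same ring bears a carbonyl group and a methoxyphenyl group. The pyrrolide is a five-membered ring. Its N3 bears the negative charge. Across the arrow, C5-N3 forms and C5-Cl8 breaks. In the product N3 is bonded to C5, and Cl8 stands apart as chloride.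

Now think as the forecaster did, with the structures alone. The forecaster reasoned that addition at C5 would push charge through the ring onto the carbonyl oxygen. It judged that the ring would be only moderately activated. The forecaster expected the pyrrolide to be a modest nucleophile because its ring would spread the charge. It expected chloride to be a good leaving group. The forecaster expected C5-Cl8 to be clearly stretched at the transition state. The forecaster expected C5-N3 to be a little longer there than a normal single bond. The forecaster argued that ion-dipole contact between the partners would add to the barrier. It expected the disturbed pyridone ring and the weak nucleophile to add further cost.

Keep that reasoning in mind while we turn to the calculation.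

A neural network potential named OrbMol v2 gave the coordinates and energies. Values are gas-phase electronic energy, counted from the complex of both partners, unless noted.

Begin with the height of the step. The climb comes out as a 6.1 kcal/mol barrier. The blind forecast of 17.0 kcal/mol for the barrier lay 10.9 kcal/mol too high. The path was followed from one initial conformer.

Now for the two bonds. Bond orders (Wiberg) and charges are from GFN2-xTB. Take the new bond, C5-N3, from the product side. The optimised structure shows C5-N3 of length 1.41 Å at the path's end. Then comes C5-N3 with a bond order of 0.32 at the saddle, alongside C5-N3 measuring 2.10 Å at the saddle. The guess of 1.90 Å for C5-N3 came out 0.20 Å too short.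

Now turn to the bond that breaks, C5-Cl8. The calculation gives a C5-Cl8 length of 1.72 Å at the start of the path. Then comes C5-Cl8 with a bond order of 0.93 at the saddle, alongside C5-Cl8 measuring 1.76 Å at the saddle point. The forecast of 2.10 Å for C5-Cl8 was 0.34 Å too long. The potential stands in for ωB97M-V with def2-TZVPD. A fit to DFT on related steps lowered the energy of the saddle point by three tenths of a kcal/mol.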